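Bonds to make and break in `C/[N:4]=[N+:6](\C)[N-:9]c1ccc(Br)cc1.[CH:5]#[CH:8]>>C[N:4]1[N:6](C)[N:9](c2ccc(Br)cc2)[CH:8]=[CH:5]1`: N4-C5 and N9-C8 are the two new ones, and no bond breaks outright. The step drawn here, read from left to right, is a 1,3-dipolar cycloaddition of an azimine to an alkyne.

Left side, molecule one: the azimine `C/[N:4]=[N+:6](\C)[N-:9]c1ccc(Br)cc1`, an open chain of three nitrogens, N4, N6 and N9. N4 is the end that carries a methyl group and a double bond to N6. N6, the middle nitrogen, has a methyl group of its own and the formal positive charge. N9 is the other end, with the formal negative charge and a para-bromophenyl group. Molecule two is the alkyne `[CH:5]#[CH:8]`, plain acetylene: C5 and C8 joined by a triple bond, with one hydrogen on each carbon. Right side, one molecule, `C[N:4]1[CH:5]=[CH:8][N:9](c2ccc(Br)cc2)[N:6]1C`: a five-membered ring of N4, N6, N9, C8 and C5, with the three nitrogens in a row and the two carbons next to each other. N4-N6 drops to a single bond. C5-C8 is the one double bond of the ring. The product carries no formal charges: each ring nitrogen has three single bonds.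

Both levels are run on one set of geometries, from B3LYP-D3(BJ)/def2-SVP; the energies are electronic, in the gas phase; by reaction energy is meant the difference between the separate, relaxed molecules of the two sides. This step's reaction energy is -55.1 kcal/mol at M06-2X/def2-TZVP and -57.5 kcal/mol at ωB97M-V/def2-TZVP: a shift of -2.4 kcal/mol. For this class (413 counted steps), shifts run from -3.7 kcal/mol to -1.8 kcal/mol in eight cases of ten, with a median of -2.8 kcal/mol; this step is among those counted and lies inside that span. Given a further step of the class, the class's rule gives its reaction energy at ωB97M-V/def2-TZVP as the one at M06-2X/def2-TZVP less 2.8 kcal/mol, usually to within 1.0 kcal/mol, that span's farthest reach from its median; it is the shift's spread that the margin measures: how near either level comes to the true value is another matter. On this step: -55.1 kcal/mol less 2.8 kcal/mol gives -57.9 kcal/mol; at ωB97M-V/def2-TZVP the calculation gives -57.5 kcal/mol, a gap of 0.4 kcal/mol, inside the margin.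

How often such an estimate holds was counted on some computed cases of the class; for further cases it may hold less often.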